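How high is the barrier of the step `CCOC(=O)[C:7]1=[CH:9][CH2:8][C:2](=[O:3])[C@@H:5]1C>>CCOC(=O)/[C:7]([CH:9]=[CH2:8])=[CH:5]\C.[C-:2]#[O+:3]`, and what does its transition state look like? The forecaster saw the structures, the bonds that change, the level, the medium and what was asked, and it saw no number of the calculation. The step drawn here, read from left to right, is a cheletropic loss of carbon monoxide from a cyclic ketone to a diene.

The drawing settles the connectivity. The reactant is a five-membered ring. C2 carries O3 as a ketone and is bonded to C8 and C5. C5 bears a methyl group and C8 is a methylene carbon. C7 bears the ester group and is drawn double to C9. Two bonds break, C8-C2 and C5-C2, and C2 leaves with O3 as carbon monoxide. On the product side C8-C9 rises to a double bond, C7-C5 rises to a double bond, C2-O3 rises to a triple bond, and C9-C7 drops to a single bond.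

The forecaster reasoned that C2 would lose both ring bonds at once. It pictured the pi system shifting outward to C8-C9 and C7-C5 as those bonds stretched. The forecaster judged that breaking a pair of carbon-carbon single bonds would be intrinsically costly. It reasoned that the ester group on C7 would conjugate with the forming diene, and it thought that this should lower the barrier somewhat.

The forecaster assumed that the two breaking bonds would differ. It argued that developing allylic character should be better stabilised on the C5 side, because of the methyl group there and the neighbouring ester-bearing C7. The forecaster expected C5-C2 to be the longer bond at the transition state, and it expected C8-C2 to be the shorter one. It pictured both bonds as stretched but far from broken, and it pictured the carbon monoxide fragment as only partly linearised. The forecaster concluded that the transition state should lie roughly midway along the path.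

The energies come next. Barriers are counted from the reactant at its lowest located minimum; unless something else is named they are given in electronic energy, in the gas phase, at ωB97M-V/def2-TZVP//B3LYP-D3(BJ)/def2-SVP. The path has a single stage. For the overall step the calculation arrives at a reaction energy in electronic energy between the separate, relaxed molecules of the two sides at ωB97M-V/def2-TZVP//B3LYP-D3(BJ)/def2-SVP in the gas phase that comes to 28.4 kcal/mol. The climb to the saddle point comes out as a barrier of 54.3 kcal/mol in electronic energy above the reactant at its lowest located minimum at ωB97M-V/def2-TZVP//B3LYP-D3(BJ)/def2-SVP in the gas phase. The blind forecast of 47.0 kcal/mol for the barrier in electronic energy above the reactant at its lowest located minimum at ωB97M-V/def2-TZVP//B3LYP-D3(BJ)/def2-SVP in the gas phase was 7.3 kcal/mol too low.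

Now the geometry. It begins with a C8-C2 distance of 1.54 Å at the reactant end of the path and a C5-C2 distance of 1.54 Å. Turning to the methylene end of the ketone, the optimised structure has a C8-C2 distance of 2.20 Å at the transition state. The forecast of 2.05 Å for C8-C2 was 0.15 Å too short, which counts as a hit. The methyl-bearing end shows a C5-C2 distance of 2.06 Å. The forecast of 2.25 Å for C5-C2 was 0.19 Å too long. The guess that C5-C2 would be longer than C8-C2 at the transition state does not hold.

The bonding needs a definition: by bond order is meant the Wiberg bond order in the IAO basis, by charge the IAO charge, at B3LYP-D3(BJ)/def2-SVP. The two ring bonds of C2 stand at C8-C2 with a bond order of 0.35 at the transition state and C5-C2 with a bond order of 0.43. Among the carbons of the coming diene the calculation has C8-C9 with a bond order of 1.48, C7-C5 with a bond order of 1.31 and C9-C7 with a bond order of 1.36. The departing carbonyl group has C2-O3 with a bond order of 2.27. The carbonyl carbon carries 0.39 e on C2 at the reactant end of the path and 0.22 e on C2 at the transition state. Its neighbour bearing the methyl group carries -0.15 e on C5 at the reactant end of the path and -0.07 e on C5 at the transition state.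

How far have the two ring bonds come? C8-C2 has covered 64% of the way to its product bond order, and C5-C2 has covered 54% of the way to its product bond order. On average the two breaking bonds stand at 59% of their change in bond order. The blind forecast that the transition state would be central holds: the transition state is central.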